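Question: how high is the barrier for the step `O=[C:8](C[CH:1](O)[CH:7]=O)[OH:9]>>O=[C:8]1C[CH:1]1O.O=[CH:7][OH:9]`, and what does its transition state look like, set against a forecast made from the structures alone?

The forecaster could see the reactant `O=[CH:7][CH:1](O)C[C:8](=O)[OH:9]`, the two products `O=[C:8]1C[CH:1]1O` and `O=[CH:7][OH:9]`, and the list of bonds that change. It could not see any energy, any length or any bond order from the calculation. The drawn structures say this much. C1 carries a hydroxyl group and the aldehyde carbon C7, and it is linked through one methylene group to the carboxyl carbon C8, which bears the hydroxyl oxygen O9. C1-C8 forms and C7-O9 forms, while C1-C7 breaks and C8-O9 breaks. The reacting atoms C1, C7, O9 and C8 make up a ring of four atoms at the transition state. One product has a ring of three carbons with a carbonyl group; the other takes C7 and O9 away.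

The forecaster reasoned that an exchange of single bonds around such a small cycle would lack the orbital overlap needed for a smooth passage, so it expected a high barrier whatever the substituents. It thought that closing the small carbonyl-bearing ring should add to the cost. In the forecaster's view the neighbouring hydroxyl and carbonyl groups would give no real help. The forecaster judged that the departure of a stable closed-shell molecule should ease the cleavage at C7 and offset part of the cost. The forecaster concluded that the product side should lie above the reactant side, so it expected a late saddle point. The forming bond to C8 should then already be fairly short, and the breaking bond to C7 should be well stretched.

Now the geometry. In the optimised saddle point the ring-closing contact shows a C1-C8 distance of 1.70 Å at the transition state, against a C1-C8 distance of 1.48 Å at the product end of the path. The blind forecast of 2.02 Å for C1-C8 at the transition state is 0.32 Å longer than the calculated value. The bond to the aldehyde carbon starts with a C1-C7 distance of 1.53 Å at the reactant end of the path and has a C1-C7 distance of 2.31 Å at the transition state. For this second length, the forecast of 2.15 Å for C1-C7 is 0.16 Å shorter than the calculated value.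

The next question is how far the bonds have come. Here bond orders are Wiberg bond orders in the IAO basis and charges are IAO charges, at B3LYP-D3(BJ)/def2-SVP. The computed bond orders say that C1-C8 has covered 61% of the way to its product bond order at the transition state and that C1-C7 has covered 78% of the way to its product bond order. For the two bonds to oxygen, C7-O9 has covered 52% of the way to its product bond order, and C8-O9 has covered 47% of the way to its product bond order. Over the whole ring, the four forming and breaking bonds have made 60% of their change in bond order on average. On the position of the saddle point along the path, the blind forecast that the transition state would be late does not hold: the transition state is central.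

The energy remains. Throughout, energies are given in electronic energy at ωB97M-V/def2-TZVP//B3LYP-D3(BJ)/def2-SVP in the gas phase, unless something else is named, and a barrier is counted from the minimum at the reactant end of the path. The products' side is reached with a reaction energy in electronic energy between the minima at the two ends of the path at ωB97M-V/def2-TZVP//B3LYP-D3(BJ)/def2-SVP in the gas phase that comes to 48.3 kcal/mol. Two other functionals come next: the climb is a 99.0 kcal/mol barrier in electronic energy above the minimum at the reactant end of the path at B3LYP-D3(BJ)/def2-SVP in the gas phase. It is a 98.9 kcal/mol barrier in electronic energy above the minimum at the reactant end of the path at M06-2X/def2-TZVP//B3LYP-D3(BJ)/def2-SVP in the gas phase. The calculation finally gives a 99.8 kcal/mol barrier in electronic energy above the minimum at the reactant end of the path at ωB97M-V/def2-TZVP//B3LYP-D3(BJ)/def2-SVP in the gas phase. As to the height, the blind forecast of 75.0 kcal/mol for the barrier in electronic energy above the minimum at the reactant end of the path at ωB97M-V/def2-TZVP//B3LYP-D3(BJ)/def2-SVP in the gas phase lies 24.8 kcal/mol under the calculated value.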